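Student: What happens in this step, `CO/C(C)=C(\[NH+:3](C)C)[O-:8].[OH2:9]>>CO/C(C)=C(\[N:3](C)C)[OH:8].[OH2:9]`?

Tutor: Which of the two moving protons stands nearer its new oxygen at the transition state? We can work toward that from the drawing. As drawn, from left to right, this step is a proton transfer step of an addition of a nitrogen nucleophile to a heterocumulene (the proton moves in the zwitterion over one relay molecule). Partner A is `CO/C(C)=C(/[O-:8])[NH+:3](C)C`, which bears N3, H3 and O8, and partner B is `[OH2:9]`, which bears H9 and O9.

Look at partner A as drawn. N3 carries the positive charge, two methyl groups and H3. O8 carries the negative charge. Both stand on the same alkene carbon, and the other alkene carbon bears a methoxy group and a methyl group.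

Now compare the two sides of the arrow. H3-N3 breaks and O9-H9 breaks, while H3-O9 forms and O8-H9 forms. N3 ends up neutral, O8 ends up with a hydrogen of its own, and O9 holds the former H3 in the seat of H9. So partner B takes one proton and hands over another.

How long are these four bonds at the saddle point? At the two receiving oxygens, H3-O9 at the transition state, 1.45 Å, is longer than O8-H9, 1.08 Å. The two breaking bonds show H3-N3 at 1.13 Å at the transition state and O9-H9 at 1.39 Å. For comparison, the path starts with H3-N3 at 1.04 Å at the reactant end of the path and O9-H9 at 1.00 Å.

Lengths are one measure of progress, and bond orders are another. By bond order is meant the Wiberg bond order in the IAO basis, by charge the IAO charge, at B3LYP-D3(BJ)/ma-def2-SVP (with p functions on hydrogen). What share of each change has been made? Take H9, the proton that partner B hands over: O8-H9 stands at 66% of its change in bond order at the transition state, and O9-H9 stands at 63% of its change in bond order. And H3, the proton leaving nitrogen? H3-O9 stands at 29% of its change in bond order, and H3-N3 stands at 27% of its change in bond order. Comparing the arrival of each proton, at the transition state, H3-O9 is less advanced than O8-H9.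

Where does this point lie between the two ends of the step? The four forming and breaking bonds have made 46% of their change in bond order on average at the transition state, and the transition state is central.

Which partner gives up charge on the way there? Partner A has given up 0.21 e of charge at the transition state, and partner B has taken up 0.21 e of charge at the transition state.

Energies come next. Here the level is ωB97M-V/def2-TZVP//B3LYP-D3(BJ)/ma-def2-SVP (with p functions on hydrogen) in a conductor-like polarizable continuum model of water, energies are told in enthalpy and a barrier is measured from the separated molecules, save where something else is named; the geometries were optimised in that medium too.

What does it cost to bend each partner into this shape? In the calculation, the electronic distortion energy of partner A at B3LYP-D3(BJ)/ma-def2-SVP (with p functions on hydrogen) in a conductor-like polarizable continuum model of water, 11.8 kcal/mol, is smaller than that of partner B, 47.0 kcal/mol. Once the two distorted partners meet, there is an electronic interaction energy of -56.0 kcal/mol between the two distorted partners at the transition state at B3LYP-D3(BJ)/ma-def2-SVP (with p functions on hydrogen) in a conductor-like polarizable continuum model of water.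

How high is the step itself? The computed path has a barrier that comes to 2.3 kcal/mol in enthalpy above the separated molecules at ωB97M-V/def2-TZVP//B3LYP-D3(BJ)/ma-def2-SVP (with p functions on hydrogen) in a conductor-like polarizable continuum model of water.

And where does the step end? It closes with a -2.2 kcal/mol reaction energy in enthalpy between the separate, relaxed molecules of the two sides at ωB97M-V/def2-TZVP//B3LYP-D3(BJ)/ma-def2-SVP (with p functions on hydrogen) in a conductor-like polarizable continuum model of water.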